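`O=[N+]([O-])c1cccc([C:6]([CH:9]=[C:1]=[O:7])=[O:10])c1.FC(F)(F)[CH:3]=[O:8]>>O=[N+]([O-])c1cccc([C:6]2=[CH:9][C:1](=[O:7])[O:8][C@@H:3](C(F)(F)F)[O:10]2)c1`

`O=[N+]([O-])c1cccc([C:6]([CH:9]=[C:1]=[O:7])=[O:10])c1.C[CH:3]=[O:8]>>C[C@H:3]1[O:10][C:6](c2cccc([N+](=O)[O-])c2)=[CH:9][C:1](=[O:7])[O:8]1`

Taken from left to right as drawn, the one reaction is a [4+2] cycloaddition of an alpha-oxoketene with a carbonyl compound to a 1,3-dioxin-4-one and so is the other.

The trifluoromethyl member and the methyl member differ in one group, the group on C3: trifluoromethyl in the one, methyl in the other. On the left-hand side of each reaction stand two molecules. One is common to both members: a benzene ring bearing a nitro group and, meta to it, C6. This C6 carries O10 as a ketone oxygen and is bonded to C9, which bears one hydrogen and is doubly bonded to C1, itself doubly bonded to O7. The other molecule is an aldehyde, with C3 doubly bonded to O8 and bearing one hydrogen and the varied group. On the right-hand side stands one molecule, built on a six-membered ring of C6, C9, C1, O8, C3 and O10, with the nitro-bearing benzene ring on C6 and O7 as a carbonyl oxygen on C1. Two bonds are new: O10-C3 forms and C1-O8 forms, and these close the ring. O10-C6 drops to a single bond. C9-C1 drops to a single bond. C3-O8 drops to a single bond. C6-C9 rises to a double bond. The varied group is bonded directly to C3, an atom whose bonds change. On the left-hand side C3 is the aldehyde carbon; on the right-hand side it is the ring carbon between O8 and O10.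

Both reaction energies are defined alike: the difference between the separate, relaxed molecules of the two sides, with the left-hand side subtracted; the structures of reactants and products were optimised once, in the gas phase, and both media use them; the four reaction energies are electronic energies, computed at B3LYP-D3(BJ)/def2-SVP; a difference of 1.0 kcal/mol or less is too close to call; above that, the lower reaction energy is the more negative or less positive one.

Taken in the gas phase, the reaction energy is -35.0 kcal/mol in the trifluoromethyl member's case and -33.7 kcal/mol in the methyl member's; the trifluoromethyl member's reaction energy is the lower of the two, by 1.3 kcal/mol.

The trifluoromethyl member's reaction energy in a conductor-like polarizable continuum model of acetonitrile amounts to -34.4 kcal/mol, the methyl member's to -32.5 kcal/mol; the two differ by 1.9 kcal/mol, with the trifluoromethyl member the lower.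

The difference, the methyl member's reaction energy less the trifluoromethyl member's, is what a formal exchange would cost or give: the methyl member's reaction forwards together with the trifluoromethyl member's backwards.

The step from the gas phase to the conductor-like model of acetonitrile changes the reaction energy of the trifluoromethyl member by +0.6 kcal/mol and that of the methyl member by +1.2 kcal/mol; the difference was +1.3 kcal/mol and becomes +1.9 kcal/mol: a change of 0.6 kcal/mol.

For 824 pairs from 468 reactions of the class, one reaction energy shifts by 1.7 kcal/mol and a pair's difference by 0.5 kcal/mol (median sizes); in eight pairs out of ten the difference changes by 1.1 kcal/mol at most; 551 pairs can be ranked in the gas phase, and in the conductor-like model of acetonitrile the ranking is unchanged in 502, reversed in 1 and lost, as too close, in 48; this pair was itself counted.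

Given a further pair from this class, take the difference in the conductor-like model of acetonitrile to be its value in the gas phase: within 1.1 kcal/mol of that value eight times out of ten; the ranking is kept in 502 of 551 ranked pairs; single reaction energies are shifted at least twice as much, 1.7 kcal/mol against 0.5 kcal/mol in the median; the 1.1 kcal/mol reflects how the differences scatter, not how accurate the continuum model is.

Carried over unchanged, this pair's difference would be off by 0.6 kcal/mol, within the 1.1 kcal/mol allowed; the trifluoromethyl member stays the lower member, in the gas phase and in the conductor-like model of acetonitrile.

How often such an estimate holds was counted on some computed cases of the class; for further cases it may hold less often.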